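The starting material is `CC1CCNN1`, a saturated ring of five atoms: two nitrogens side by side, each carrying a hydrogen, and three carbons. With labels it is `C[CH:2]1[NH:5][NH:6][CH2:9][CH2:7]1`. C2 carries the methyl group and is bonded to N5 on one side and to the methylene C7 on the other. N6 is bonded to N5 and to the other methylene, C9. C9 and C7 are joined to each other and close the ring.

The products are `[H]/[N:6]=[NH+:5]\[CH-:2]C` and `[CH2:9]=[CH2:7]`. The two methylene carbons leave as ethylene, so two ring bonds have to go: C2-C7 breaks and C9-N6 breaks. In the ethylene fragment C9-C7 rises to a double bond. What remains is a chain of three atoms, C2, N5 and N6, drawn with a negative charge on C2 and a positive charge on N5, and in it N5-N6 rises to a double bond. The methyl group stays on C2 throughout. All five reacting atoms are the ring atoms themselves, and they make up the ring of five in the transition state.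

That leaves several questions. How high is the climb? Where on the way does the top lie? Is there any stop between ring and fragments? And how do the two breaking bonds, one to carbon and one to nitrogen, stand against each other at the top?

Two conventions are needed for what comes next: the bond orders are of Wiberg's kind, in the IAO basis, and energies are given in electronic energy at B3LYP-D3(BJ)/def2-SVP in the gas phase, unless something else is named, and a barrier is counted from the minimum at the reactant end of the path.

I start at the reactant end and look at the two bonds that hold the ethylene unit in the ring. The calculation gives that at 4% of the stretch of the path in which the bonds change the electronic energy at B3LYP-D3(BJ)/def2-SVP in the gas phase is 11.5 kcal/mol above the minimum at the reactant end of the path, with C2-C7 at 1.65 Å (bond order 0.94), C9-N6 at 1.71 Å (0.91).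

Next comes the top of the path. According to the calculation, the transition state lies at 54% of the stretch of the path in which the bonds change, and judged by how far the bond changes have come, the transition state is late. For the height, the calculation gives a barrier of 53.0 kcal/mol in electronic energy above the minimum at the reactant end of the path at B3LYP-D3(BJ)/def2-SVP in the gas phase. A second energy on the same geometries gives a barrier of 61.6 kcal/mol in electronic energy above the minimum at the reactant end of the path at ωB97M-V/def2-TZVP//B3LYP-D3(BJ)/def2-SVP in the gas phase.

How do the two breaking bonds compare there? The calculation finds that C9-N6 and C2-C7 are about equally far along at the transition state. On the question of a stop along the way, the path runs in one stage.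

What remains is the far side of the top, where the thing to look at is how much still ties the ethylene carbons to C2 and N6. The calculation gives that at 77% of the stretch of the path in which the bonds change the electronic energy at B3LYP-D3(BJ)/def2-SVP in the gas phase is 49.0 kcal/mol above the minimum at the reactant end of the path, with C2-C7 at 2.58 Å (bond order 0.12), C9-N6 at 2.58 Å (0.13).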